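The step `CC[c:1]1o[cH:3][cH:6][cH:5]1.C[C:8](C(=O)C(F)(F)F)=[CH2:9]>>CC[C@:1]12O[C@H:3]([CH:6]=[CH:5]1)[C@@:8](C)(C(=O)C(F)(F)F)[CH2:9]2` requires two new bonds, C1-C9 and C3-C8, and no bond breaks outright as drawn. Around them the remaining bonds of the reacting atoms change their drawn order: C1-C5, C6-C3 and C9-C8 each drop to a single bond and C5-C6 rises to a double bond. The step drawn here, read from left to right, is a Diels-Alder reaction. C1 carries the ethyl group, while C8 carries a methyl group and the trifluoroacetyl group. The transition state is exo, with the trifluoroacetyl carbonyl group s-cis to the reacting double bond beside it, and its reacting atoms form a ring of six atoms.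

How high is the barrier of this step? How far does one saddle point move when the kind of energy, the level of theory or the medium is exchanged? And where does the path end? Unless something else is named, an energy here is an electronic energy at ωB97M-V/def2-TZVP on geometries from B3LYP-D3(BJ)/def2-SVP in the gas phase and a barrier is counted from the separated molecules. For the bare electronic energy, the calculation finds a barrier that comes to 16.6 kcal/mol above the separated molecules, in electronic energy at ωB97M-V/def2-TZVP//B3LYP-D3(BJ)/def2-SVP in the gas phase.

The first correction to consider is zero-point energy, and this kind of energy yields a barrier that comes to 18.0 kcal/mol above the separated molecules, in electronic energy with zero-point energy at ωB97M-V/def2-TZVP//B3LYP-D3(BJ)/def2-SVP in the gas phase. Enthalpy comes next, with a barrier that comes to 17.3 kcal/mol above the separated molecules, in enthalpy at ωB97M-V/def2-TZVP//B3LYP-D3(BJ)/def2-SVP in the gas phase. Free energy then brings a barrier that comes to 32.3 kcal/mol above the separated molecules, in free energy (harmonic, 1 atm) at ωB97M-V/def2-TZVP//B3LYP-D3(BJ)/def2-SVP in the gas phase. What happens when the low modes receive their own treatment? The step then shows a barrier that comes to 32.5 kcal/mol above the separated molecules, in free energy (low modes after Grimme, 1 atm) at ωB97M-V/def2-TZVP//B3LYP-D3(BJ)/def2-SVP in the gas phase.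

The standard state of a free energy names the concentration or pressure at which every species is taken to be present, and for a dissolved species that reference is a fixed molar concentration. On the molar reference, the step has a barrier that comes to 30.4 kcal/mol above the separated molecules, in free energy (harmonic, 1 M) at ωB97M-V/def2-TZVP//B3LYP-D3(BJ)/def2-SVP in the gas phase. With the low modes treated as before, the step has a barrier that comes to 30.6 kcal/mol above the separated molecules, in free energy (low modes after Grimme, 1 M) at ωB97M-V/def2-TZVP//B3LYP-D3(BJ)/def2-SVP in the gas phase.

What do other levels of theory make of the same structures? With the saddle point and the minima on both sides kept as optimised at B3LYP-D3(BJ)/def2-SVP, the barrier in electronic energy above the separated molecules in the gas phase comes to 11.3 kcal/mol at B3LYP-D3(BJ)/def2-SVP, 16.1 kcal/mol at B3LYP-D3(BJ)/def2-TZVP, 12.8 kcal/mol at M06-2X/6-31G(d), 13.8 kcal/mol at ωB97X-D/def2-SVP and 16.6 kcal/mol at ωB97M-V/def2-TZVP.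

The medium is the last thing to vary. With one continuum solvent, the barrier, counted from the separated molecules, moves by 0.3 kcal/mol on the way from the gas phase into the SMD (solvation model based on density) continuum model of toluene, at B3LYP-D3(BJ)/def2-SVP, in electronic energy: the two values count as about the same. With a second solvent, the barrier, counted from the separated molecules, falls by 1.8 kcal/mol on the way from the gas phase into the SMD (solvation model based on density) continuum model of acetonitrile, at B3LYP-D3(BJ)/def2-SVP, in electronic energy.

Where, then, does the step lead? The path has a -6.8 kcal/mol reaction energy between the minima at the two ends of the path, in electronic energy at ωB97M-V/def2-TZVP//B3LYP-D3(BJ)/def2-SVP in the gas phase. The geometry's own level shows a 0.2 kcal/mol reaction energy between the minima at the two ends of the path, in electronic energy at B3LYP-D3(BJ)/def2-SVP in the gas phase.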